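The forecaster in this case could see the reaction as drawn, `C1C[N+:1]([O-:9])=[CH:7]C1.C[C:6](C)=[CH:2]CC#N>>C[C:6]1(C)[O:9][N:1]2CCC[C@@H:7]2[C@@H:2]1CC#N`, along with the bonds that change, the level of theory, the medium and the question asked, and it could see no number of the calculation. The step drawn here, read from left to right, is a 1,3-dipolar cycloaddition of a nitrone to an alkene. Partner A is `[O-:9][N+:1]1=[CH:7]CCC1`, which bears N1, C7 and O9, and partner B is `C[C:6](C)=[CH:2]CC#N`, which bears C2 and C6.

Read from the drawing, partner A is a five-membered ring in which N1 carries a double bond to C7 and a single bond to O9. Partner B has a double bond between C2 and C6; two methyl groups stand on C6, and a cyanomethyl chain stands on C2. Two bonds form, C7-C2 and O9-C6. C7-N1 drops to a single bond and C2-C6 drops to a single bond, so a new five-membered ring of C6, O9, N1, C7 and C2 closes, fused at N1 and C7 to the ring of partner A.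

From these structures the forecaster reasoned toward the barrier, the two forming lengths and the look of the transition state. The forecaster judged that a cyano group one carbon removed from the alkene would activate it only weakly. It expected the trisubstitution and the two methyl groups on C6 to raise the barrier somewhat against a simple terminal alkene. It expected O9-C6 to be stretched at the saddle point and C7-C2 to be the shorter of the two contacts. The forecaster pictured the pi bonds as largely intact and the forming bonds as long at that point. It concluded that the transition state would be central, between early and late.

The optimised structure is endo, with the reacting atoms forming a ring of five atoms, and it has a single imaginary frequency of 408i cm-1. On the carbon side of the new ring, the calculation places C7-C2 at 2.17 Å at the transition state. The forecast of 2.18 Å for C7-C2 was 0.01 Å too long, which counts as a hit. On the oxygen side, the geometry has O9-C6 at 2.04 Å. The forecast of 2.42 Å for O9-C6 was 0.38 Å too long. The product geometry has C7-C2 at 1.53 Å at the product end of the path and O9-C6 at 1.43 Å.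

Two further measures come in here. Bond orders are Wiberg bond orders in the IAO basis and charges are IAO charges, at B3LYP-D3(BJ)/def2-SVP. How far have the bonds come? The two forming bonds carry a bond order of 0.42 for C7-C2 at the transition state and a bond order of 0.37 for O9-C6. Within the partners, the calculation reports a bond order of 1.31 for C7-N1, a bond order of 1.40 for C2-C6 and a bond order of 1.20 for O9-N1. C7-C2 has made 43% of its change in bond order, and O9-C6 has made 40% of its change in bond order. The two forming bonds have made 41% of their change in bond order on average. As to the position of the saddle point on the path, the blind forecast that the transition state would be central holds: this is a central transition state. C7-C2 and O9-C6 are about equally far along at the transition state, with a synchronicity of 0.96 at the transition state. Along the path C7-C2 and O9-C6 change together, and along the path the bonds change in one stage. C7-C2 makes up 58% of the stretching of the two forming bonds in the imaginary mode, and O9-C6 makes up 42% of the stretching of the two forming bonds in the imaginary mode.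

At the oxygen terminus the calculation places O9 with a charge of -0.53 e at the reactant end of the path, and then O9 with a charge of -0.44 e at the transition state. The atom it bonds to appears as C6 with a charge of 0.06 e at the reactant end of the path, and then as C6 with a charge of 0.11 e at the transition state. The frontier orbitals of the separate partners offer a further view of the pairing. Partner A has the HOMO of partner A at -5.8 eV at B3LYP-D3(BJ)/def2-SVP and the LUMO of partner A at -0.4 eV at B3LYP-D3(BJ)/def2-SVP. Partner B has the HOMO of partner B at -7.1 eV at B3LYP-D3(BJ)/def2-SVP and the LUMO of partner B at -0.1 eV at B3LYP-D3(BJ)/def2-SVP. The gap from the HOMO of partner A to the LUMO of partner B at B3LYP-D3(BJ)/def2-SVP, 5.7 eV, is smaller than the gap from the HOMO of partner B to the LUMO of partner A at B3LYP-D3(BJ)/def2-SVP, 6.7 eV.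

Now the energetics, where one convention applies: unless the sentence names something else, read every energy as electronic energy at ωB97M-V/def2-TZVP on geometries from B3LYP-D3(BJ)/def2-SVP in the gas phase and every barrier as measured from the complex of the two partners. The step comes with a reaction energy of -25.2 kcal/mol at ωB97M-V/def2-TZVP//B3LYP-D3(BJ)/def2-SVP in the gas phase, in electronic energy, between the minima at the two ends of the path. Reaching the saddle point has a price in shape for each partner, and the electronic distortion energy of partner A at B3LYP-D3(BJ)/def2-SVP in the gas phase, 16.1 kcal/mol, is larger than that of partner B, 14.8 kcal/mol. The 16.1 kcal/mol of electronic energy to distort partner A, the 14.8 kcal/mol of electronic energy to distort partner B and the electronic interaction energy of -23.9 kcal/mol between them add up to the barrier of 7.0 kcal/mol in electronic energy above the separated molecules at B3LYP-D3(BJ)/def2-SVP in the gas phase. The climb that closes this account is a barrier of 22.1 kcal/mol at ωB97M-V/def2-TZVP//B3LYP-D3(BJ)/def2-SVP in the gas phase, in electronic energy, above the complex of the two partners. The blind forecast of 18.0 kcal/mol for the barrier in electronic energy above the complex of the two partners at ωB97M-V/def2-TZVP//B3LYP-D3(BJ)/def2-SVP in the gas phase was 4.1 kcal/mol too low.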